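I start at the reactant end of the path, with the ring still closed. The step as drawn is `N#C[C@H:5]1[CH2:4][C:1](C(F)(F)F)=[N:8]1>>N#C/[CH:5]=[N:8]\[C:1](C(F)(F)F)=[CH2:4]`. The step drawn here, read from left to right, is a four-electron ring opening of a 1-azetine.

I read the left side atom by atom. It holds a four-membered ring. Its members are C1, N8, C5 and C4. C1 carries the trifluoromethyl group and is doubly bonded to N8. N8 is singly bonded to C5. C5 carries the cyano group and one hydrogen, and it is the stereocentre of the molecule. C4 is a methylene group lying between C1 and C5.

Now the right side. The ring is gone and an open chain stands in its place. I walk along it. C4 is a terminal methylene group on C1. C1 still carries the trifluoromethyl group. N8 links C1 to C5, and C5 still carries the cyano group and its hydrogen. The two sides hold the same atoms.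

I compare them bond by bond and commit to what I see. C4-C5 breaks. C4-C1 rises to a double bond. C1-N8 drops to a single bond. N8-C5 rises to a double bond. So the ring atoms become a chain running C4, C1, N8, C5.

Now I follow the path itself. Energies are given in electronic energy at B3LYP-D3(BJ)/def2-SVP in the gas phase, unless something else is named, and a barrier is counted from the minimum at the reactant end of the path. By bond order is meant the Wiberg bond order in the IAO basis, by charge the IAO charge. The path has a single stage.

I keep my eye on C4-C5, the bond that breaks. In the calculation, at 26% of the stretch of the path in which the bonds change the electronic energy at B3LYP-D3(BJ)/def2-SVP in the gas phase is 28.6 kcal/mol above the minimum at the reactant end of the path, with C4-C5 at 1.96 Å (bond order 0.78).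

Where does the transition state lie? The transition state comes at 48% of the stretch of the path in which the bonds change. How far has the bond change come there? Judged by how far the bond change has come at the transition state, 46% (under 40% early, over 60% late), the transition state is central; the per cent of the stretch says where it lies on the way, which is another measure. How high is the climb to it? The calculation gives a 35.6 kcal/mol barrier in electronic energy above the minimum at the reactant end of the path at B3LYP-D3(BJ)/def2-SVP in the gas phase. Beside that stands a 40.2 kcal/mol barrier in electronic energy above the minimum at the reactant end of the path at ωB97M-V/def2-TZVP//B3LYP-D3(BJ)/def2-SVP in the gas phase.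

I return to C4-C5. In the computed profile, at 73% of the stretch of the path in which the bonds change the electronic energy at B3LYP-D3(BJ)/def2-SVP in the gas phase is 27.1 kcal/mol above the minimum at the reactant end of the path, with C4-C5 at 2.34 Å (bond order 0.26). At 73% of that stretch the path is not yet at its end: the energy there lies 34.5 kcal/mol above the minimum at the product end of the path. The step has a reaction energy in electronic energy between the minima at the two ends of the path at B3LYP-D3(BJ)/def2-SVP in the gas phase that comes to -7.4 kcal/mol.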